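`COC(=O)c1c[n:4][c:5]([N:3]=[N+:1]=[N-:8])s1>>COC(=O)c1c[n:4]2[c:5](s1)[n:3][n:1][n:8]2`

`COc1c[n:4][c:5]([N:3]=[N+:1]=[N-:8])s1>>COc1c[n:4]2[c:5](s1)[n:3][n:1][n:8]2`

The two reactions shown share their class: either one, taken from left to right as drawn, is an azide-tetrazole ring closure.

The single change between the two structures is the group on one ring carbon: the methoxycarbonyl member carries a methoxycarbonyl group there, the methoxy member a methoxy group. The left-hand side of each reaction is a five-membered ring of sulfur, N4, C5 and two other carbons, with an azide chain on C5. In that chain N3 is bonded to C5, N1 stands in the middle with a positive formal charge, and N8 stands at the end with a negative one. On the right-hand side N8 is bonded to the ring nitrogen N4, and N4, C5, N3, N1 and N8 make up a second five-membered ring, a tetrazole, fused to the sulfur ring at N4-C5. N4-N8 is the one new bond, and no bond breaks. In the drawn form N4-C5 and N3-N1 drop to single bonds, C5-N3 rises to a double bond, and the formal charges are gone. The changed group stands on the same ring carbon on both sides. That carbon is bonded to sulfur, which links it to C5, and to a hydrogen-bearing carbon, which links it to N4. The group therefore sits further off, neither on an atom whose bonds change nor next to one.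

Which member has the lower, that is the more negative, reaction energy is said only for differences above 1.0 kcal/mol; the four numbers rest on the structures optimised at B3LYP-D3(BJ)/def2-SVP; only the level changes; the reaction energies stay electronic and in the gas phase; for both members the reaction energy is taken between the reactant and the product, each at its lowest located minimum, right-hand side less left-hand side. Taken at B3LYP/def2-SVP, the reaction energy is 8.6 kcal/mol in the methoxycarbonyl member's case and 5.6 kcal/mol in the methoxy member's: the methoxy member is lower in reaction energy by 3.0 kcal/mol. At B3LYP-D3(BJ)/def2-SVP the methoxycarbonyl member shows a reaction energy of 7.6 kcal/mol, the methoxy member one of 4.6 kcal/mol; the two differ by 3.0 kcal/mol, with the methoxy member the lower. On paper, the methoxy member's reaction forwards and the methoxycarbonyl member's backwards add up to an exchange, whose energy is the methoxy member's reaction energy less the methoxycarbonyl member's. As the level changes, the methoxycarbonyl member's reaction energy shifts by -1.0 kcal/mol, the methoxy member's by -1.0 kcal/mol; the difference is -3.0 kcal/mol both times: unchanged to the tenth. For 447 counted pairs from 391 reactions of the class, the median shift of a reaction energy is 0.7 kcal/mol in size, the median change of a difference 0.1 kcal/mol; eight in ten differences change by 0.1 kcal/mol or less; 166 pairs can be ranked at B3LYP/def2-SVP, and at B3LYP-D3(BJ)/def2-SVP the ranking is unchanged in 159, reversed in none and lost, as too close, in 7; the pairs counted for the class include this pair. In the case of one more pair from this class, the difference at B3LYP-D3(BJ)/def2-SVP can be put equal to the one at B3LYP/def2-SVP, a rule that is off by 0.1 kcal/mol or less eight times out of ten; in 159 of the 166 ranked pairs the lower member stays the same; one reaction energy alone shifts by 0.7 kcal/mol in the median, at least double the 0.1 kcal/mol of a difference; whether either level is right in itself, these counts do not say. In this pair the difference is the same to the tenth at both settings, within the rule's 0.1 kcal/mol; and the methoxy member keeps the lower reaction energy from B3LYP/def2-SVP to B3LYP-D3(BJ)/def2-SVP.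

How often such an estimate holds was counted on some computed cases of the class; for further cases it may hold less often.

The reaction energies are better taken from ωB97M-V/def2-TZVP, which on the same geometries gives +0.8 kcal/mol for the methoxycarbonyl member and -2.6 kcal/mol for the methoxy member. Whether the step for the methoxy member is uphill or downhill therefore depends on the level.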